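The drawn reaction is `O=C1C=CC(c2nccs2)([OH:1])C=C1.CC(C)[C:9](=O)[n+:8]1ccc(N2CCCC2)cc1.CC(=O)[O-:5]>>CC(C)[C:9](=O)[O:1]C1(c2nccs2)C=CC(=O)C=C1.CC(=O)[OH:5].c1c[n:8]ccc1N1CCCC1`. The step is an acyl transfer from an acyl pyridinium ion to an alcohol, with a carboxylate taking the proton. The substrate is a six-membered ring with a ketone at one carbon. Opposite it stands a ring carbon that bears the hydroxyl group O1-H1 and a thiazole ring, and two carbon-carbon double bonds lie between these two carbons. In the isobutyryl pyrrolidinopyridinium, the acyl carbon C9 is bonded to the ring nitrogen N8, which carries the positive charge as drawn. The acetate carries the negative charge on O5. On the product side, O1 is bonded to C9 in an ester, the former H1 sits on O5 in acetic acid, and N8 is a neutral pyridine nitrogen. O1-C9 and H1-O5 form, while C9-N8 and O1-H1 break.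

The forecaster had the structures, the changing bonds, the method and the questions, but no number. The forecaster pictured a tight ion pair in the gas phase, with the acetate near the cationic acyl group. It reasoned that this attraction should partly remain at the saddle point because charge would neutralise only as the proton moved and the leaving group departed. The forecaster judged the tertiary alcohol a poor nucleophile because of its thiazole ring and the arms of the dienone. It reasoned that the same electron withdrawal should make the hydroxyl group more acidic and help the acetate take the proton early. The forecaster expected the pyrrolidino group to stabilise the pyridinium and to keep C9-N8 fairly strong until C9 was well pyramidalised. It pictured the highest point as resembling the addition event, with the proton transfer advanced and C9 substantially tetrahedral. C9-N8 should then be stretched beyond a normal length and should stay unbroken. H1 should lie closer to O5 than to O1, since an alkoxide-like oxygen was thought to do the attacking. The forecaster reasoned that the activated acyl group and the built-in base should favour a low barrier, while the stable ion pair and the weakly nucleophilic alcohol should raise it.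

OrbMol v2 (a neural network potential) supplied coordinates and energies. The potential mimics ωB97M-V/def2-TZVPD. Each electronic energy carries a correction from a small network trained on like steps at the potential's target DFT level. Barriers count from the minimum at the start of the path, in gas-phase electronic energy; at the start of the path the molecules lie together as a single complex. The step has a -12.5 kcal/mol reaction energy, from start to end of the path, where the products remain together as one complex. The climb comes out as a barrier of 9.7 kcal/mol. The blind guess of 14.0 kcal/mol for the barrier lay 4.3 kcal/mol too high. The barrier is counted from a single arrangement and conformer of the partners, and a lower one may exist.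

Now the geometry. The new ester bond appears as O1-C9 measuring 1.99 Å at the saddle, beside O1-C9 of length 1.37 Å at the product end of the path. The hydroxyl bond of the substrate shows O1-H1 measuring 1.01 Å at the path's start, beside an O1-H1 distance of 1.38 Å at the saddle. GFN2-xTB yielded the bond orders, of Wiberg's kind. The saddle point carries O1-C9 with a bond order of 0.31 in the transition structure and O1-H1 with a bond order of 0.23. The two remaining bonds appear as H1-O5 with a bond order of 0.60 and C9-N8 with a bond order of 0.82. The acyl bond to the ring nitrogen shows C9-N8 of length 1.47 Å at the path's start, beside a C9-N8 separation of 1.53 Å in the transition structure. The forecast of 1.65 Å for C9-N8 lay 0.12 Å too long. The new bond to the acetate oxygen has H1-O5 of length 0.98 Å at the end of the path, beside H1-O5 measuring 1.09 Å at the transition state. The guess of 1.10 Å for H1-O5 ended up 0.01 Å too long. Electronic energies contain no zero-point energy, while a hydrogen moves in this step. The path ends with the pyridine off the carbon, and a shallow adduct in between cannot be ruled out at the reference level.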